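Of the bonds to be made and broken, the step `CC(C)=[C:2]=[C:5]=[C:9](C)[NH2:3]>>CC(C)=[C:2]1[C-:5]=[C:9](C)[NH2+:3]1` has one to make, N3-C2, and in the drawing C5-C2 drops to a single bond. The class of this step gathers steps that start from one molecule, drawn from a public data set and recomputed alike, in each of which, as here, a carbon-nitrogen bond forms and a carbon-carbon double bond becomes a single bond. For the class it counts which bonds change and which of them share an atom, nothing else in the molecule; no member has more than 10 non-hydrogen atoms. The reactant is an open chain of four carbons linked by three consecutive double bonds. One end carbon of the chain bears two methyl groups and is double-bonded to C2; C2 is double-bonded to C5, and C5 to C9. C2 and C5 carry neither hydrogen nor substituent. C9, at the other end, bears one methyl group and an amino group. The nitrogen of that group, N3, is neutral, has two hydrogens and lies three bonds from C2 along the chain. In the product, the new bond N3-C2 closes a four-membered ring of N3, C2, C5 and C9. C2 now bears an exocyclic double bond to the carbon with the two methyl groups. C5, double-bonded to C9, bears a formal negative charge, and N3, with its two hydrogens, a formal positive charge. These two atoms stand opposite each other in the ring, and the product as drawn is neutral overall. Counted from the minimum at the reactant end of the path: electronic energies, gas phase, geometries from B3LYP-D3(BJ)/def2-SVP throughout. -4.2 kcal/mol: by so much this step's barrier moves from M06-2X/def2-TZVP, 59.7 kcal/mol, to ωB97M-V/def2-TZVP, 55.5 kcal/mol. Of its class 96 steps are computed alike: for them that move has a median of -1.2 kcal/mol, and eight of ten lie between -2.0 kcal/mol and 0.0 kcal/mol: this step lies under the lower end of that span. The rule to carry over to a next step of this class computed alike: barrier at M06-2X/def2-TZVP plus the class's median gives the barrier at ωB97M-V/def2-TZVP, within 1.2 kcal/mol for eight of ten or more of the steps counted. For this step the sum of 59.7 kcal/mol and the median is 58.5 kcal/mol; the barrier at ωB97M-V/def2-TZVP is 55.5 kcal/mol, 3.0 kcal/mol away, outside the allowance; without the median the distance is 4.2 kcal/mol. This step is one of the 96 steps counted.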